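`C[C@@H:3]1[CH:5]=[C:8](Cl)[CH2:6][S:9]1(=O)=O`

The bonds C3-S9 and C6-S9 break in this step, C3-C5 and C8-C6 rise to double bonds, and C5-C8 drops to a single bond. The whole change is written `C[C@@H:3]1[CH:5]=[C:8](Cl)[CH2:6][S:9]1(=O)=O>>C/[CH:3]=[CH:5]/[C:8](Cl)=[CH2:6].O=[S:9]=O`. The reactant is `C[C@@H]1C=C(Cl)CS1(=O)=O`, a five-membered ring made of four carbon atoms and one sulfur atom. Its labelled form is `C[C@@H:3]1[CH:5]=[C:8](Cl)[CH2:6][S:9]1(=O)=O`. Going round the ring from S9, the atoms are C3, C5, C8 and C6, and C6 is joined back to S9. The sulfur atom S9 carries two oxygen atoms, each drawn with a double bond to sulfur. C3 is a saturated ring carbon and a stereocentre, and it bears a methyl group and one hydrogen. C5 bears one hydrogen and is joined to C8 by the ring double bond. C8 bears the chlorine atom and no hydrogen. C6 is a methylene group that lies between C8 and S9. The methyl group and the chlorine atom thus stand on the ring with C5 between their two carbons.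

The ring opens into two molecules. One is the diene `C/[CH:3]=[CH:5]/[C:8](Cl)=[CH2:6]`, whose four-carbon chain runs from C3 through C5 and C8 to C6. In this diene C6 is a methylene end, C8 still carries the chlorine atom, and C5 still carries its one hydrogen. C3 keeps the methyl group and its one hydrogen, and it is now a double-bond carbon and no stereocentre. The methyl group and C8 stand on opposite sides of the double bond at C3, as drawn. The other product is `O=[S:9]=O`, sulfur dioxide, which is S9 with both its oxygen atoms.

This reaction's class has a card, which rests on 36 reactions of our own computing; each is, as drawn, a cheletropic loss of sulfur dioxide from a 3-sulfolene to a diene, and has a path that joins its two ends; all of them are computed here along the path that forms the new stereogenic double bond in the (E) form, start from a 3-sulfolene with groups at position 2 or 5 and at position 3 or 4, and vary in the group on a double-bond carbon of 3-sulfolene, with a fixed methyl group on the saturated ring carbon on the far side of the double bond. A barrier counts from the minimum at the reactant end of the path; all energies are electronic, at ωB97M-V/def2-TZVP//B3LYP-D3(BJ)/def2-SVP in the gas phase. From 31.3 kcal/mol to 33.3 kcal/mol run the middle eight tenths of the card's barriers; the median of all is 32.4 kcal/mol. Tried on its own members, each left out in turn, the median of the others misses the calculated barrier by 0.7 kcal/mol on the mean; 97% of these estimates lie within two kcal/mol. Made without this reaction, the estimate is 32.5 kcal/mol. Its calculated barrier is 32.4 kcal/mol. That lies inside the span of the card's middle eight tenths. The estimate is 0.1 kcal/mol too high; this miss is smaller than the card's mean error, 0.7 kcal/mol. At the saddle point, for C3-S9 eight of ten of the card's reactions have 2.42 Å to 2.48 Å, the card estimates 2.46 Å, and the calculation gives 2.44 Å; for C6-S9 eight of ten of the card's reactions have 2.10 Å to 2.20 Å, the card estimates 2.14 Å, and the calculation gives 2.16 Å. By how far its bonds have changed, this is a central transition state.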